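`C[Si](C)(C)[N:9]=[N+:1]=[N-:5].FC(F)(F)C[C:4]#[CH:2]`

Five atoms make up the ring in which the bonds change: N9, N1 and N5 of the azide chain, and C4 and C2 of the alkyne. N9 carries the trimethylsilyl group. C2 is the terminal alkyne carbon and bears a hydrogen. C4 is the inner alkyne carbon and bears the methylene group that links it to the trifluoromethyl group. The azide chain runs from N9 through N1 to N5, with a formal positive charge on N1 and a formal negative charge on N5.

The reaction as drawn is `C[Si](C)(C)[N:9]=[N+:1]=[N-:5].FC(F)(F)C[C:4]#[CH:2]>>C[Si](C)(C)[n:9]1[n:1][n:5][c:4](CC(F)(F)F)[cH:2]1`. As drawn, from left to right, this step is a 1,3-dipolar cycloaddition of an azide to an alkyne.

Read the two sides against each other. N9-C2 forms and N5-C4 forms, and each of these new bonds joins a nitrogen to a carbon. The drawn product has a five-membered ring of three nitrogens and two carbons. In that ring N1 is bonded to N9 and to N5, and C2 is bonded to C4. The silyl group stays on N9, the methylene group stays on C4, and C2 keeps its hydrogen. The formal charges of the azide chain are gone from the drawing of the product.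

The drawing gives atoms and bonds, and the path has to come from the calculation. The level is B3LYP-D3(BJ)/def2-SVP in the gas phase, the energies are given in electronic energy and a barrier is counted from the complex of the two partners, unless something else is named. By bond order is meant the Wiberg bond order in the IAO basis.

Along the path, the atoms to look at are the pair N9 and C2 and the pair N5 and C4. 26% into the stretch of the path in which the bonds change, the electronic energy at B3LYP-D3(BJ)/def2-SVP in the gas phase stands at 23.6 kcal/mol above the complex of the two partners; N9-C2 is 2.20 Å long (bond order 0.25), N5-C4 is 2.25 Å long (0.23).

Where along this stretch does the transition state lie? The transition state is reached at 32% of the stretch of the path in which the bonds change.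

How high is that saddle point? The calculation gives a 24.0 kcal/mol barrier at B3LYP-D3(BJ)/def2-SVP in the gas phase, in electronic energy, above the complex of the two partners. Beside it stands a 25.8 kcal/mol barrier at ωB97M-V/def2-TZVP//B3LYP-D3(BJ)/def2-SVP in the gas phase, in electronic energy, above the complex of the two partners.

How far have N9-C2 and N5-C4 come by the transition state? At the transition state the two forming bonds stand, on average, at 23% of their change in bond order; under 40% counts as early and over 60% as late, so it is early; the per cent of the stretch measures something else, the place on the way.

Which of the two has come further there? N9-C2 and N5-C4 are about equally far along at the transition state.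

Do N9-C2 and N5-C4 change together or one after the other? Along the path N9-C2 and N5-C4 change together. Along the path the bonds change in one stage.

At what point has each of them made half of its change? N9-C2 has made half of its change by 54% of the stretch of the path in which the bonds change, and N5-C4 has made half of its change by 56% of that stretch.

The same two pairs of atoms, N9 with C2 and N5 with C4, come next. 51% into the stretch of the path in which the bonds change, the electronic energy at B3LYP-D3(BJ)/def2-SVP in the gas phase stands at 18.2 kcal/mol above the complex of the two partners; N9-C2 is 1.95 Å long (bond order 0.59), N5-C4 is 1.97 Å long (0.58). The point at 51% of that stretch is not the path's end: its energy stands 79.7 kcal/mol above the minimum at the product end of the path. The calculation arrives at a reaction energy of -61.5 kcal/mol at B3LYP-D3(BJ)/def2-SVP in the gas phase, in electronic energy, between the minima at the two ends of the path.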